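`O=C1CC[N+:4](=[CH2:2])[N-:9]1.c1cc([C:6]#[CH:7])ccn1`

The bonds to make are C2-C7 and N9-C6, and no bond breaks as drawn: `O=C1CC[N+:4](=[CH2:2])[N-:9]1.c1cc([C:6]#[CH:7])ccn1>>O=C1CC[N:4]2[CH2:2][CH:7]=[C:6](c3ccncc3)[N:9]12`.

The step drawn here, read from left to right, is a 1,3-dipolar cycloaddition of an azomethine imine to an alkyne.

The azomethine imine is `[CH2:2]=[N+:4]1CCC(=O)[N-:9]1`. Its five-membered ring holds the neighbouring nitrogens N4 and N9, two methylene carbons and a carbonyl carbon, and that carbonyl carbon is bonded directly to N9. N4 carries the formal positive charge and, outside the ring, a double bond to C2, a methylene end with two hydrogens. N9 carries the formal negative charge. The three-atom unit that reacts is therefore C2, N4 and N9, with N4 in the middle and C2 and N9 as its two ends.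

The alkyne is `[CH:7]#[C:6]c1ccncc1`, with a terminal triple bond between C6 and C7. C7 bears one hydrogen. C6 bears a pyridine ring, attached through the ring carbon para to the ring nitrogen.

As drawn, C2 pairs with the terminal carbon C7, and N9 pairs with C6, the carbon bearing the pyridine ring. C2-N4 drops to a single bond, and C7-C6 drops from a triple to a double bond.

What is new in `O=C1CC[N:4]2[CH2:2][CH:7]=[C:6](c3ccncc3)[N:9]12` is a second five-membered ring, closed through N4, C2, C7, C6 and N9, which shares both nitrogens with the original ring. C2 is now a methylene carbon between N4 and C7, C7 keeps its hydrogen, C6 bears the pyridine ring and N9, and both nitrogens are formally neutral.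

Barriers from the separated molecules, in electronic energy, in the gas phase, on geometries optimised at B3LYP-D3(BJ)/def2-SVP. From B3LYP-D3(BJ)/def2-SVP to ωB97M-V/def2-TZVP this step's barrier goes from 2.8 kcal/mol to 8.8 kcal/mol: by +6.0 kcal/mol. The moves of 392 steps computed alike in its class have the median +5.2 kcal/mol; between +4.0 kcal/mol and +6.7 kcal/mol fall eight of ten moves: this step lies inside that span. On a next step computed alike the B3LYP-D3(BJ)/def2-SVP barrier and the class's median together estimate the barrier that ωB97M-V/def2-TZVP would give, allowance 1.5 kcal/mol: in eight of ten cases or more a counted step stayed within the allowance. If nothing is added, this step's barrier at B3LYP-D3(BJ)/def2-SVP is 6.0 kcal/mol off the one at ωB97M-V/def2-TZVP; once the median is added the distance is 0.8 kcal/mol (the sum: 8.0 kcal/mol): within the allowance. This step is itself among the 392 steps counted.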